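`[N-:6]=[N+:5]=[O:8].COc1ccc(C[C:7]#[CH:9])cc1>>COc1ccc(C[c:7]2[n:6][n:5][o:8][cH:9]2)cc1`

`[N-:6]=[N+:5]=[O:8].c1ccc(CC[C:7]#[CH:9])cc1>>c1ccc(CC[c:7]2[n:6][n:5][o:8][cH:9]2)cc1`

The pair shown is made of two reactions of a single class: each time, from left to right as drawn, a 1,3-dipolar cycloaddition of nitrous oxide to an alkyne.

The single change between the two structures is one group: a 4-methoxyphenyl group in the 4-methoxyphenyl member, a benzyl group in the benzyl member. On the left-hand side of each reaction stand two separate molecules. Nitrous oxide is an open chain of N6, N5 and O8, with N5 in the middle and formal charges on N5 and N6. The alkyne has its triple bond between C7 and C9; C9 is the terminal carbon and carries a hydrogen, while C7 carries a methylene carbon. On the right-hand side stands one molecule, in which these five atoms make up a ring in the sequence C7, N6, N5, O8, C9. The right-hand side has two bonds that the left-hand side has not: O8-C9 joins the oxygen of nitrous oxide to the terminal alkyne carbon, and N6-C7 joins its terminal nitrogen to the internal alkyne carbon. No bond is gone between any pair of atoms: the triple bond C9-C7 and the double bonds O8-N5 and N5-N6 of the left-hand side are all ring bonds on the right-hand side, and the formal charges are absent there. On both sides, the changed group stands on the methylene carbon, one atom removed from C7 and two atoms removed from C9.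

What is compared throughout is the electronic reaction energy in the gas phase; lower means more negative or less positive, and a lower member is named only where the two differ by more than 1.0 kcal/mol; both reaction energies are defined alike: the difference between the separate, relaxed molecules of the two sides, with the left-hand side subtracted; the four numbers rest on the structures optimised at B3LYP-D3(BJ)/def2-SVP. The reaction energies at B3LYP-D3(BJ)/def2-SVP are -45.2 kcal/mol (the 4-methoxyphenyl member) and -46.0 kcal/mol (the benzyl member); neither is named as the lower, since 0.8 kcal/mol is too close to call. For the reaction energy at ωB97M-V/def2-TZVP the calculation returns -45.4 kcal/mol for the 4-methoxyphenyl member and -46.5 kcal/mol for the benzyl member; the benzyl member's reaction energy is the lower of the two, by 1.1 kcal/mol. On paper, the benzyl member's reaction forwards and the 4-methoxyphenyl member's backwards add up to an exchange, whose energy is the benzyl member's reaction energy less the 4-methoxyphenyl member's. As the level changes, the 4-methoxyphenyl member's reaction energy shifts by -0.2 kcal/mol, the benzyl member's by -0.5 kcal/mol; that takes the difference from -0.8 kcal/mol to -1.1 kcal/mol: a change of 0.3 kcal/mol. For 30 counted pairs from 31 reactions of the class, this change of level shifts a reaction energy by 0.4 kcal/mol and the difference within a pair by 0.3 kcal/mol, median sizes; in eight pairs out of ten the difference changes by at most 0.6 kcal/mol; ranking is possible at B3LYP-D3(BJ)/def2-SVP for 13 pairs: at ωB97M-V/def2-TZVP the ranking comes out the same in 11, opposite in none, too close to call in 2; the pairs counted for the class include this pair. For a pair of the class that was not counted, the difference at B3LYP-D3(BJ)/def2-SVP is kept as the estimate at ωB97M-V/def2-TZVP, with 0.6 kcal/mol either way covering eight cases out of ten; the lower member stays the lower in 11 of 13 pairs that can be ranked; a difference changes by 0.3 kcal/mol in the median, a reaction energy on its own shifts by 0.4 kcal/mol: more, though not twice as much; agreement between the two settings is counted; the accuracy of either level is a separate matter. This pair: a change of 0.3 kcal/mol in the difference, within the 0.6 kcal/mol that covers eight pairs in ten; at B3LYP-D3(BJ)/def2-SVP no lower member can be named, while at ωB97M-V/def2-TZVP the benzyl member lies lower.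

How often such an estimate holds was counted on some computed cases of the class; for further cases it may hold less often.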